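`O=C1CC[N+:7](=[CH2:4])[N-:9]1.CO[CH:1]=[CH2:2]`

The bonds to make are C4-C2 and N9-C1. C4-N7 drops to a single bond, and C2-C1 drops to a single bond. The reaction as drawn: `O=C1CC[N+:7](=[CH2:4])[N-:9]1.CO[CH:1]=[CH2:2]>>CO[C@H:1]1[N:9]2C(=O)CC[N:7]2[CH2:4][CH2:2]1`. As drawn, from left to right, this step is a 1,3-dipolar cycloaddition of an azomethine imine to an alkene.

Reading the left side: the ring partner is a five-membered ring made of a carbonyl carbon, two methylene groups and two adjacent nitrogens. N7 carries the formal positive charge and a double bond out of the ring to the methylene carbon C4. N9 carries the formal negative charge, and it is bonded to N7 and to the carbonyl carbon. In the alkene partner, C1 carries the methoxy group and one hydrogen, and C2 is the terminal methylene.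

On the right side, C1 is bonded to N9, to C2 and to the methoxy oxygen, and it is a stereocentre as drawn. C4 is now a methylene group between N7 and C2. Both formal charges are gone. The drawn product has two five-membered rings, and they share the nitrogen-nitrogen bond. This path goes through the endo transition state.

Now to walk the path from the reactant end. The setting, unless another is named: electronic energy, B3LYP-D3(BJ)/def2-SVP, the gas phase, with a barrier measured from the complex of the two partners. By bond order is meant the Wiberg bond order in the IAO basis.

Where on the path does the transition state lie? The transition state comes at 36% of the stretch of the path in which the bonds change.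

The atoms to look at there are C4 and C2, then N9 and C1. 36% of the way along the stretch of the path in which the bonds change, the electronic energy at B3LYP-D3(BJ)/def2-SVP in the gas phase lies 12.3 kcal/mol above the complex of the two partners; C4-C2 measures 2.06 Å (bond order 0.46), N9-C1 measures 2.49 Å (0.21). In the calculation this saddle point carries a barrier that comes to 12.3 kcal/mol in electronic energy above the complex of the two partners at B3LYP-D3(BJ)/def2-SVP in the gas phase. Beside it stands a barrier that comes to 16.6 kcal/mol in electronic energy above the complex of the two partners at ωB97M-V/def2-TZVP//B3LYP-D3(BJ)/def2-SVP in the gas phase.

Which of the two new bonds has come further at the transition state? C4-C2 is further along than N9-C1 at the transition state.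

Do C4-C2 and N9-C1 change together or one after the other? Along the path C4-C2 changes before N9-C1. For each bond on its own, C4-C2 has made half of its change by 38% of the stretch of the path in which the bonds change, while N9-C1 has made half of its change by 66% of that stretch. The path runs in one stage.

Past the saddle point, C4 and C2, then N9 and C1, are the atoms to watch again. 98% of the way along the stretch of the path in which the bonds change, the electronic energy at B3LYP-D3(BJ)/def2-SVP in the gas phase lies 20.4 kcal/mol below the complex of the two partners; C4-C2 measures 1.54 Å (bond order 0.99), N9-C1 measures 1.61 Å (0.85).

The path goes on beyond the point at 98% of that stretch: the energy there is still 13.7 kcal/mol above the minimum at the product end of the path. The whole step comes out in the calculation with a -34.1 kcal/mol reaction energy in electronic energy between the minima at the two ends of the path at B3LYP-D3(BJ)/def2-SVP in the gas phase.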